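`CC(=O)/[CH:6]=[CH:1]/[CH2:2][SiH:9](C)C>>CC(=O)[C@@H:6]([CH:1]=[CH2:2])[SiH:9](C)C`

`CC(C)(C)/[CH:6]=[CH:1]/[CH2:2][SiH:9](C)C>>CC(C)(C)[C@H:6]([SiH:9](C)C)[CH:1]=[CH2:2]`

One class holds both reactions shown: taken from left to right as drawn, either one is a 1,3-silyl shift of an allylsilane.

The single change between the two structures is the group on C6: an acetyl group in the acetyl member, a tert-butyl group in the tert-butyl member. On the left-hand side of each reaction stands an allylsilane, with the silicon atom Si9 bonded to the methylene carbon C2 and a double bond between C1 and C6. On the right-hand side stands its isomer, with Si9 bonded to C6 and a terminal vinyl group made up of C1 and C2. For both members, Si9-C6 forms and Si9-C2 breaks. C2-C1 rises to a double bond, and C1-C6 drops to a single bond. On each side of the reaction, the changed group sits on a carbon whose bonds change. On the left-hand side it is bonded directly to C6, the alkene carbon that is not joined to C2, with C1 and C2 between C6 and Si9. On the right-hand side it is bonded to the same carbon, and C6 now carries Si9, C1, one hydrogen and the changed group: four different substituents.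

Only the kind of energy changes; level and medium stay B3LYP-D3(BJ)/def2-SVP and the gas phase; which member has the lower, that is the more negative, reaction energy is said only for differences above 1.0 kcal/mol; for both members the reaction energy is taken between the reactant and the product, each at its lowest located minimum, right-hand side less left-hand side; the same structures, optimised at B3LYP-D3(BJ)/def2-SVP, are used for both kinds of energy, and the harmonic frequencies come from that level; the zero-point-corrected energy of a molecule is its electronic energy together with what its harmonic vibrations hold at absolute zero.

In electronic energy the acetyl member shows a reaction energy of 2.7 kcal/mol, the tert-butyl member one of 4.2 kcal/mol; the two differ by 1.5 kcal/mol, with the acetyl member the lower.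

The acetyl member has a reaction energy of 2.7 kcal/mol in the zero-point-corrected energy, the tert-butyl member one of 4.5 kcal/mol: a difference of 1.8 kcal/mol, and the acetyl member lies lower.

The tert-butyl member's reaction energy less the acetyl member's equals the energy of an exchange on paper, in which the tert-butyl member's reaction runs forwards and the acetyl member's backwards.

From electronic energy to the zero-point-corrected energy, 0.0 kcal/mol is the shift of the acetyl member's reaction energy and +0.3 kcal/mol that of the tert-butyl member's; the difference was +1.5 kcal/mol and becomes +1.8 kcal/mol: a change of 0.3 kcal/mol.

For 241 pairs from 183 reactions of the class, one reaction energy shifts by 0.2 kcal/mol and a pair's difference by 0.2 kcal/mol (median sizes); in eight pairs out of ten the difference changes by 0.3 kcal/mol at most; a lower member can be named in electronic energy in 133 pairs: in the zero-point-corrected energy the same member is lower in 120, the other in none, and the call is too close in 13; this pair is part of that count.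

Looking ahead to the next pair of this class, take the difference as it stands in electronic energy and use that value in the zero-point-corrected energy: eight pairs out of ten stay within 0.3 kcal/mol; the ranking is kept in 120 of 133 ranked pairs; single reaction energies are shifted no more than differences in this class: 0.2 kcal/mol against 0.2 kcal/mol in the median; what is measured is the change of the kind of energy, not the error of the harmonic treatment.

For this pair the rule is off by 0.3 kcal/mol, a miss within the 0.3 kcal/mol that covers eight pairs in ten; in electronic energy as in the zero-point-corrected energy, the lower reaction energy belongs to the acetyl member.

How often such an estimate holds was counted on some computed cases of the class; for further cases it may hold less often.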